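The bonds to make and to break can be read from `C[N:2]([C:9](c1ccco1)=[O:4])[SiH:5](C)C>>C/[N:2]=[C:9](\c1ccco1)[O:4][SiH:5](C)C`: Si5-O4 forms and Si5-N2 breaks. The step drawn here, read from left to right, is a 1,3-shift of a silyl group from nitrogen to oxygen. On the left stands an amide whose nitrogen, N2, carries three groups: a methyl group, the carbonyl carbon C9 and a silyl group through its silicon, Si5. Si5 holds two methyl groups and one hydrogen. C9 is double-bonded to O4 and joined to a furan ring at the ring carbon next to the ring oxygen. The furan ring has five atoms, four carbons and one oxygen. On the right stands a silyl imidate, in which O4 links C9 to Si5. N2-C9 rises to a double bond and C9-O4 drops to a single bond. N2 has two partners on this side, the methyl group and C9. C9 has three, namely N2, O4 and the furan ring. Both molecules are neutral, with no formal charge on any atom. One set of geometries, optimised at B3LYP-D3(BJ)/def2-SVP, serves both levels; electronic energies in the gas phase are used throughout; reaction energies are differences between the reactant and the product, each at its lowest located minimum. For this step the calculation gives a reaction energy of 3.3 kcal/mol at B3LYP/def2-SVP and of 4.4 kcal/mol at B3LYP-D3(BJ)/def2-SVP; the shift is +1.1 kcal/mol. In this class, with 198 steps counted, the shift has a median of +1.9 kcal/mol, eight of ten from +1.0 kcal/mol to +3.6 kcal/mol; this step, one of those counted, lies inside that span. For a further step in this class, the class's rule gives that step's reaction energy at B3LYP-D3(BJ)/def2-SVP as the one at B3LYP/def2-SVP plus 1.9 kcal/mol, with a margin of 1.7 kcal/mol (how far that span reaches from its median); the margin is on the shift between the two levels alone, not on how accurate either level is. Applied to this step, the rule turns 3.3 kcal/mol into 5.2 kcal/mol (plus 1.9 kcal/mol); the calculation at B3LYP-D3(BJ)/def2-SVP has 4.4 kcal/mol; the difference, 0.8 kcal/mol, is inside the margin.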